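In `C1CC1[C:6]#[N+:1][O-:2].C1CC[C:8](=[S:9])CC1>>C1CC[C:8]2(CC1)[O:2][N:1]=[C:6](C1CC1)[S:9]2` two bonds form, C6-S9 and O2-C8. Both close one five-membered ring of C6, N1, O2, C8 and S9. As drawn, S9-C8 drops to a single bond and C6-N1 drops to a double bond. The sulfur partner `[S:9]=[C:8]1CCCCC1` is the same in both reactions, with its six-membered ring around C8. What I swap is the group on C6: cyclopropyl in `[O-:2][N+:1]#[C:6]C1CC1`, cyano in `N#C[C:6]#[N+:1][O-:2]`. C6 gains a bond in this step, and the group is attached straight to it.

Note to self, the open questions: how high is the barrier in each member? What happens at C6-S9, the bond on the changed atom? What happens at O2-C8, at the other end of the ring? Where does charge sit on the reacting atoms?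

Convention for the energies: what follows is electronic energy at ωB97M-V/def2-TZVP on geometries from B3LYP-D3(BJ)/def2-SVP in the gas phase, with each barrier counted from the separated molecules, wherever nothing else is named. As computed, going from the cyclopropyl member to the cyano member raises the barrier in electronic energy above the separated molecules at ωB97M-V/def2-TZVP//B3LYP-D3(BJ)/def2-SVP in the gas phase by 4.3 kcal/mol, from 2.1 kcal/mol to 6.4 kcal/mol. Side by side, the barrier in electronic energy above the separated molecules at B3LYP-D3(BJ)/def2-SVP in the gas phase for the cyano member, 3.1 kcal/mol, is higher than that for the cyclopropyl member, -2.0 kcal/mol.

Now the two transition states, and a word on terms: by bond order is meant the Wiberg bond order in the IAO basis, by charge the IAO charge, at B3LYP-D3(BJ)/def2-SVP. The transition state is early in both members. The two members are about the same in the mean share of their change in bond order that the two forming bonds have made and the charge on C8, all at the transition state. The group stands on C6. The next bond to ask about is C6-S9, and then O2-C8. In the cyclopropyl member, how do the two compare? At the transition state of the cyclopropyl member, O2-C8 and C6-S9 are about equally far along. And how evenly do the bonds change in each member? The synchronicity at the transition state of the cyano member, 0.79, is smaller than that at the transition state of the cyclopropyl member, 0.97. At the end of the step, the reaction energy in electronic energy between the separate, relaxed molecules of the two sides at ωB97M-V/def2-TZVP//B3LYP-D3(BJ)/def2-SVP in the gas phase for the cyclopropyl member, -49.8 kcal/mol, and that for the cyano member, -49.7 kcal/mol, are about the same.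

Next, the charges on the reacting atoms at the transition state. Starting at the changed atom, the charge on C6 at the transition state of the cyclopropyl member, 0.07 e, is more positive than that at the transition state of the cyano member, -0.01 e. Over at the oxygen end, the charge on O2 at the transition state of the cyclopropyl member, -0.33 e, is more negative than that at the transition state of the cyano member, -0.28 e. On the sulfur, the charge on S9 at the transition state of the cyclopropyl member, -0.16 e, is more negative than that at the transition state of the cyano member, -0.04 e.

Does the charge on S9 at the transition state go along with the barrier in this pair?

In this pair the lower barrier in electronic energy above the separated molecules at ωB97M-V/def2-TZVP//B3LYP-D3(BJ)/def2-SVP in the gas phase goes with the more negative charge on S9 at the transition state.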